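`C[Si](C)(C)Oc1ccc(-[c:6]2[n:2][s:1][c:3](=O)[o:4]2)s1`

Which bonds change in this step, and what does its barrier come to in two kinds of calculation? C6 bears a thiophene ring, joined through a carbon next to the thiophene sulfur, and the other carbon next to that sulfur bears a trimethylsilyloxy group: `C[Si](C)(C)Oc1ccc(-[c:6]2[n:2][s:1][c:3](=O)[o:4]2)s1>>C[Si](C)(C)Oc1ccc([C:6]#[N+:2][S-:1])s1.O=[C:3]=[O:4]`. As drawn, from left to right, this step is a loss of carbon dioxide from a 1,3,4-oxathiazol-2-one to a nitrile sulfide.

The reactant `C[Si](C)(C)Oc1ccc(-[c:6]2[n:2][s:1][c:3](=O)[o:4]2)s1` holds two five-membered rings joined by one single bond. The thiophene ring carries no label on its atoms, and the heterocycle is built from C6, N2, S1, C3 and O4. C6 has three neighbours: the thiophene carbon, N2 and O4. N2 stands between C6 and S1 and bears no substituent. S1 stands between N2 and C3 and has no group of its own either. C3 is a carbonyl carbon: it bears an exocyclic oxygen and is bonded to S1 and O4. O4 links C3 back to C6. The silicon bears three methyl groups and is reached through the oxygen on the thiophene ring; no bond changes there.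

Two ring bonds break: C6-O4 and S1-C3. C3 leaves with O4 and its exocyclic oxygen as `O=[C:3]=[O:4]`, in which C3-O4 rises to a double bond. The other fragment is `C[Si](C)(C)Oc1ccc([C:6]#[N+:2][S-:1])s1`: C6-N2 is drawn there as a triple bond, N2 carries a formal positive charge, and S1, now terminal, carries a formal negative charge. C6 keeps the thiophene ring.

Barriers from the reactant at its lowest located minimum, in electronic energy, in the gas phase, on geometries optimised at B3LYP-D3(BJ)/def2-SVP. At B3LYP-D3(BJ)/def2-SVP this step's barrier is 33.0 kcal/mol, at B3LYP-D3(BJ)/def2-TZVP 32.0 kcal/mol: a move by -1.0 kcal/mol. The class's own record, 97 steps computed alike: a median move of -0.6 kcal/mol, eight of ten from -0.8 kcal/mol to -0.3 kcal/mol: this step lies under the lower end of that span. The barrier at B3LYP-D3(BJ)/def2-SVP with the class's median added came within 0.3 kcal/mol of the barrier at B3LYP-D3(BJ)/def2-TZVP in eight of ten or more of these steps: allow for as much on a next step of the class. Held against this step: the sum, 32.4 kcal/mol, lies 0.4 kcal/mol from the barrier at B3LYP-D3(BJ)/def2-TZVP, 32.0 kcal/mol: outside the allowance. This step's barrier is better taken from ωB97M-V/def2-TZVP, which on the same geometries gives 40.2 kcal/mol.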